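Let us start with what stands on the board. The diene `CC(=O)O/[CH:4]=[CH:3]/[CH:7]=[CH2:6]` carries an acetoxy group on C4, bound through its oxygen, while its other end, C6, is a plain methylene. The alkene `O=C[CH:9]=[CH2:2]` has the aldehyde group on C9, and C2 is again a plain methylene. In the product `CC(=O)O[C@@H:4]1[CH:3]=[CH:7][CH2:6][CH2:2][C@@H:9]1C=O` a six-membered ring has closed. C6-C2 forms and C4-C9 forms, C7-C3 rises to a double bond, and each of C6-C7, C3-C4 and C2-C9 drops to a single bond. At the transition state the reacting atoms form a ring of six atoms, and we look at the endo arrangement, with the aldehyde carbonyl group s-cis to the C2-C9 double bond.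

How high would we put the climb with no computer at hand? The forecaster reasoned that the ester oxygen pushes electron density into the diene and that the aldehyde pulls it out of the alkene. It reasoned that this pairing should make the climb easier than for an unsubstituted diene with an unsubstituted alkene. For the energy of reaction, the forecaster argued that trading two pi bonds for two sigma bonds should release much energy. It expected a small penalty from the conjugation that would be lost on both partners.

Now we need a convention: unless something else is named, an energy here is an electronic energy at ωB97M-V/def2-TZVP on geometries from B3LYP-D3(BJ)/def2-SVP in the gas phase, and a barrier is counted from the separated molecules. In that convention the saddle point comes with a 14.6 kcal/mol barrier in electronic energy above the separated molecules at ωB97M-V/def2-TZVP//B3LYP-D3(BJ)/def2-SVP in the gas phase. On the height of the climb, the blind forecast of 17.0 kcal/mol for the barrier in electronic energy above the separated molecules at ωB97M-V/def2-TZVP//B3LYP-D3(BJ)/def2-SVP in the gas phase came out 2.4 kcal/mol too high. The product side gives us a -45.5 kcal/mol reaction energy in electronic energy between the separate, relaxed molecules of the two sides at ωB97M-V/def2-TZVP//B3LYP-D3(BJ)/def2-SVP in the gas phase. The blind forecast of -36.0 kcal/mol for the reaction energy in electronic energy between the separate, relaxed molecules of the two sides at ωB97M-V/def2-TZVP//B3LYP-D3(BJ)/def2-SVP in the gas phase came out 9.5 kcal/mol too high.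

One saddle point, then, but we can put other levels on the same geometries. Side by side: keeping the structures of the saddle point and of the minima on both sides as B3LYP-D3(BJ)/def2-SVP gave them, the barrier in electronic energy above the separated molecules in the gas phase is 7.0 kcal/mol at B3LYP-D3(BJ)/def2-SVP, 5.3 kcal/mol at PBE0-D3(BJ)/def2-SVP, 8.7 kcal/mol at PBE0-D3(BJ)/def2-TZVP, 15.1 kcal/mol at ωB97X-D/def2-TZVP and 14.6 kcal/mol at ωB97M-V/def2-TZVP. We go through the shifts one at a time. To begin, set against B3LYP-D3(BJ)/def2-SVP, PBE0-D3(BJ)/def2-SVP//B3LYP-D3(BJ)/def2-SVP lowers the barrier, counted from the separated molecules, by 1.7 kcal/mol, both in electronic energy in the gas phase. Next on the board, set against B3LYP-D3(BJ)/def2-SVP, PBE0-D3(BJ)/def2-TZVP//B3LYP-D3(BJ)/def2-SVP raises the barrier, counted from the separated molecules, by 1.7 kcal/mol, both in electronic energy in the gas phase. And to close the list, set against B3LYP-D3(BJ)/def2-SVP, ωB97X-D/def2-TZVP//B3LYP-D3(BJ)/def2-SVP raises the barrier, counted from the separated molecules, by 8.1 kcal/mol, both in electronic energy in the gas phase.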